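Start with the drawing. In `C[N-:4][N+:6]#[C:2]C(F)(F)F` the trifluoromethyl group stands on C2 and the methyl group stands on N4, with N6 between them. N4 is drawn with the negative charge and N6 with the positive one. In `C[Si](C)(C)O[CH:5]=[CH2:8]` the trimethylsilyloxy group stands on C5, and C8 is a bare methylene end joined to C5 by the double bond.

C2 and N4 are the two ends that have to reach the alkene, and a ring of five atoms closes through C2, N6, N4 and both alkene carbons. There are two ways to line this up. On the substituted carbon at carbon path, `C[N-:4][N+:6]#[C:2]C(F)(F)F.C[Si](C)(C)O[CH:5]=[CH2:8]>>C[Si](C)(C)O[C@H:5]1[C:2](C(F)(F)F)=[N:6][N:4](C)[CH2:8]1`, C2-C5 forms and N4-C8 forms. The silyloxy carbon then sits beside the carbon that bears the trifluoromethyl group. On the substituted carbon at nitrogen path, `C[N-:4][N+:6]#[C:2]C(F)(F)F.C[Si](C)(C)O[CH:5]=[CH2:8]>>C[Si](C)(C)O[C@@H:5]1[N:4](C)[N:6]=[C:2](C(F)(F)F)[CH2:8]1`, C2-C8 forms and N4-C5 forms. Here the silyloxy carbon sits beside the methylated nitrogen. In both drawn products C5-C8 drops to a single bond, and C2 and N6 are joined by a double bond.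

From the structures alone, where would a chemist put money? The forecaster reasoned that the trifluoromethyl group would pull hard on the first molecule and leave C2 as the end to attack. It reasoned that the methyl group on N4 would make the nitrogen end the less electrophilic one. The forecaster expected C8 to be the nucleophilic end of the alkene. Orbital matching should then put C8 onto C2 and leave C5 to bond with N4. The forecaster argued that the other pairing would bring the silyloxy carbon right up beside the trifluoromethyl group. It reasoned that the pairing of C8 with C2 would keep the two large groups on opposite sides of the ring. The forecaster judged that both arguments would point the same way. The forecaster expected that the substituted carbon at nitrogen path would have the lower barrier. The forecaster guessed a figure for the gap as well.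

Energies are given in electronic energy at ωB97M-V/def2-TZVP//B3LYP-D3(BJ)/def2-SVP in the gas phase and a barrier is counted from the separated molecules, unless something else is named. Now the two barriers: the blind forecast that the substituted carbon at nitrogen path would have the lower barrier holds: the barrier in electronic energy above the separated molecules at ωB97M-V/def2-TZVP//B3LYP-D3(BJ)/def2-SVP in the gas phase on the substituted carbon at nitrogen path, 5.3 kcal/mol, is lower than that on the substituted carbon at carbon path, 10.3 kcal/mol. Turning to their difference, the blind forecast of 5.0 kcal/mol for the gap by which the substituted carbon at nitrogen path would lie below the other, both barriers taken in electronic energy above the separated molecules at ωB97M-V/def2-TZVP//B3LYP-D3(BJ)/def2-SVP in the gas phase, came out exactly right, which counts as a hit.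

By bond order is meant the Wiberg bond order in the IAO basis, by charge the IAO charge, at B3LYP-D3(BJ)/def2-SVP. With that settled, how far have the new bonds come at each transition state? On both routes the reacting atoms form a ring of five atoms there. Take the route that joins C5 to C2. C2-C5 has covered 27% of the way to its product bond order at the transition state of the substituted carbon at carbon path, and N4-C8 has covered 21% of the way to its product bond order. Now the route that joins C8 to C2. C2-C8 has covered 23% of the way to its product bond order at the transition state of the substituted carbon at nitrogen path, and N4-C5 has covered 10% of the way to its product bond order. The transition state is early in both paths.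

Set the two routes side by side. The substituted carbon at nitrogen path is favoured over the substituted carbon at carbon path, of the paths computed, and the barrier in electronic energy above the separated molecules at ωB97M-V/def2-TZVP//B3LYP-D3(BJ)/def2-SVP in the gas phase of the substituted carbon at nitrogen path lies 5.0 kcal/mol below that of the substituted carbon at carbon path.

What differs in the charges at the two transition states? Start at the ends of the first molecule. The charge on C2 at the transition state of the substituted carbon at carbon path, -0.07 e, and that at the transition state of the substituted carbon at nitrogen path, -0.09 e, are about the same. At the nitrogen end, the charge on N4 at the transition state of the substituted carbon at carbon path, -0.18 e, is more positive than that at the transition state of the substituted carbon at nitrogen path, -0.22 e. Next come the alkene carbons, which carry 0.08 e on C5 at the transition state of the substituted carbon at carbon path and -0.35 e on C8. On the rival path they carry 0.12 e on C5 at the transition state of the substituted carbon at nitrogen path and -0.38 e on C8.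

Beyond the transition states lie the two products. The reaction energy in electronic energy between the separate, relaxed molecules of the two sides at ωB97M-V/def2-TZVP//B3LYP-D3(BJ)/def2-SVP in the gas phase on the substituted carbon at nitrogen path, -77.0 kcal/mol, is lower than that on the substituted carbon at carbon path, -70.8 kcal/mol. A final look at the two barriers uses the method behind the geometries: the barrier in electronic energy above the separated molecules at B3LYP-D3(BJ)/def2-SVP in the gas phase on the substituted carbon at carbon path, 3.7 kcal/mol, is higher than that on the substituted carbon at nitrogen path, -2.1 kcal/mol.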